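A: Begin with what the forecaster could see: the two drawn structures, the list of bonds that change, and the method to be used. What it could not see was any energy, any length, any bond order.

B: And the structures themselves?

A: The reactant is `[H]/[N:2]=[C:7](\N)[N:9](N)[NH:4][CH:6]=C`. The vinyl carbon C6 hangs on N4. N4 is bonded to N9, N9 to the amidine carbon C7, and C7 carries the imine nitrogen N2. In the product, `C=[CH:6][NH:2][C-:7](N)[N+:9](=[NH2+])[NH-:4]`, the same vinyl carbon sits on N2.

B: So N4-C6 breaks and C6-N2 forms, and the carbon crosses from one end of a chain of four atoms to the other.

A: Yes. With C6 counted in, the reacting atoms form a ring of five atoms at the transition state.

B: What did the forecaster make of the climb?

A: The forecaster reasoned that a carbon passing between two nitrogens would be gripped only weakly by both on the way. It thought that a vinyl carbon should give such a bridged arrangement little support. Help from the amino groups pushing density toward N2 was expected to be limited.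

B: And the product as drawn carries formal charges: minus on C7 and N4, plus on N9 and on the nitrogen attached to it.

A: The forecaster argued that this charge separation should place the product high above the neutral reactant. From that it inferred that the transition state should look like the product. The new bond to N2 was therefore expected to be fairly short already, and the old bond to N4 was expected to be strongly stretched. The barrier was guessed to be that of a difficult shift with ionic character.

B: Then the geometry. What does the saddle point look like at the forming bond?

A: The optimised structure has C6-N2 at 1.52 Å at the transition state, against C6-N2 at 1.39 Å at the product end of the path. The blind forecast of 1.85 Å for C6-N2 at the transition state was 0.33 Å too long.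

B: And the bond that is given up?

A: It starts with N4-C6 at 1.40 Å at the reactant end of the path, and the saddle point has N4-C6 at 1.81 Å at the transition state. On this distance, the forecast of 2.05 Å for N4-C6 was 0.24 Å too long.

B: Lengths are one gauge. How far have the bonds themselves come?

A: A word on definitions: the bond orders are of Wiberg's kind, in the IAO basis and the charges are IAO charges, at B3LYP-D3(BJ)/def2-SVP. By that gauge C6-N2 has covered 78% of the way to its product bond order at the transition state, and N4-C6 has covered 51% of the way to its product bond order.

B: The sequence along the path?

A: Along the path C6-N2 changes before N4-C6, and the path runs in two stages through a single transition state, with no minimum between them. The calculation also finds that the two forming and breaking bonds have made 64% of their change in bond order on average at the transition state.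

B: Where on the path does that put the saddle point?

A: The blind forecast that the transition state would be late holds: this is a late transition state.

B: Now the energies. What convention?

A: For these, what follows is electronic energy at ωB97M-V/def2-TZVP on geometries from B3LYP-D3(BJ)/def2-SVP in the gas phase wherever nothing else is named, with each barrier counted from the minimum at the reactant end of the path. The step as a whole comes with a 35.2 kcal/mol reaction energy in electronic energy between the minima at the two ends of the path at ωB97M-V/def2-TZVP//B3LYP-D3(BJ)/def2-SVP in the gas phase.

B: And the height of the climb?

A: In the calculation it is a barrier of 49.6 kcal/mol in electronic energy above the minimum at the reactant end of the path at ωB97M-V/def2-TZVP//B3LYP-D3(BJ)/def2-SVP in the gas phase. The blind forecast of 42.0 kcal/mol for the barrier in electronic energy above the minimum at the reactant end of the path at ωB97M-V/def2-TZVP//B3LYP-D3(BJ)/def2-SVP in the gas phase was 7.6 kcal/mol too low.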